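`CC(=O)N[C@H]1C[C@@H:8]2[N:3]=[N:5][C@@:4]1(C)[N:7]=[N:2]2>>CC(=O)N[C@H]1C[CH:8]=[N:3][N:5]=[C:4]1C.[N:2]#[N:7]`

`CCS[C@H]1C[C@@H:8]2[N:3]=[N:5][C@@:4]1(C)[N:7]=[N:2]2>>CCS[C@H]1C[CH:8]=[N:3][N:5]=[C:4]1C.[N:2]#[N:7]`

The pair shown is made of two reactions of a single class: each time, from left to right as drawn, a retro-Diels-Alder loss of dinitrogen from the bridged adduct of an azine and an alkene or allene.

One group is swapped between the two drawings: the acetamido member has an acetamido group, bound through its nitrogen, on a ring carbon, and the ethylthio member has an ethylthio group, bound through its sulfur, on that same carbon. Now the two ends, told once for both members. On the left stands one bicyclic molecule. Its bridgeheads are C8 and C4, joined by three bridges: the pair N3 and N5, the pair N2 and N7, and a two-carbon bridge made of a methylene and the carbon with the group. On the right stand two molecules: a six-membered ring of C8, N3, N5, C4 and those two carbons, and dinitrogen made of N2 and N7. Two bonds break: C4-N7 and N2-C8. C4-N5 rises to a double bond. C8-N3 rises to a double bond. N3-N5 drops to a single bond. N7-N2 rises to a triple bond. Position of the group, on each side: it sits next to C4, its carbon being bonded directly to C4. The methylene separates that carbon from C8.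

Neither the kind of energy nor the medium changes: each number is an electronic reaction energy in the gas phase; two reaction energies within 1.0 kcal/mol of each other are too close to call; otherwise the more negative one is named as the lower; for both members the reaction energy is taken between the separate, relaxed molecules of the two sides, right-hand side less left-hand side; reactants and products keep the structures optimised at B3LYP-D3(BJ)/def2-SVP, at whichever level their energy is computed.

The acetamido member's reaction energy at B3LYP-D3(BJ)/def2-SVP amounts to -32.1 kcal/mol, the ethylthio member's to -34.0 kcal/mol; the two differ by 1.9 kcal/mol, with the ethylthio member the lower.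

At B3LYP-D3(BJ)/def2-TZVP the reaction energy of the acetamido member is -37.5 kcal/mol and that of the ethylthio member -39.4 kcal/mol: a difference of 1.9 kcal/mol, and the ethylthio member lies lower.

The difference, the ethylthio member's reaction energy less the acetamido member's, is itself a reaction energy: that of a formal exchange, the ethylthio member's reaction run forwards and the acetamido member's run backwards.

The acetamido member's reaction energy shifts by -5.4 kcal/mol between B3LYP-D3(BJ)/def2-SVP and B3LYP-D3(BJ)/def2-TZVP; the ethylthio member's shifts by -5.4 kcal/mol: the difference stays at -1.9 kcal/mol, the same to the tenth.

Within the class (416 counted pairs from 385 reactions), this change of level shifts a reaction energy by 5.7 kcal/mol and the difference within a pair by 0.2 kcal/mol, median sizes; in eight pairs out of ten the difference changes by at most 0.5 kcal/mol; ranking is possible at B3LYP-D3(BJ)/def2-SVP for 191 pairs: at B3LYP-D3(BJ)/def2-TZVP the ranking comes out the same in 182, opposite in none, too close to call in 9; the pairs counted for the class include this pair.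

If a further pair from the class is to be judged, carry the difference at B3LYP-D3(BJ)/def2-SVP over unchanged; eight times out of ten the difference at B3LYP-D3(BJ)/def2-TZVP lies within 0.5 kcal/mol of that; of the 191 ranked pairs the ranking survives in 182; single reaction energies are shifted at least twice as much, 5.7 kcal/mol against 0.2 kcal/mol in the median; the counts compare one setting with the other and give no verdict on either level.

The rule holds exactly here: the difference is the same to the tenth at both settings; at B3LYP-D3(BJ)/def2-SVP as at B3LYP-D3(BJ)/def2-TZVP, the lower reaction energy belongs to the ethylthio member.

How often such an estimate holds was counted on some computed cases of the class; for further cases it may hold less often.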